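In `Cl[C:6]1=[CH:3]C[CH:7]=[CH:8]1.c1coc(C[CH:4]=[O:9])n1>>Cl[C:6]1=[CH:8][C@H:7]2C[C@@H:3]1[C@H:4](Cc1ncco1)[O:9]2`, the five-membered ring carries chlorine on C6, which is bonded to C3 and to C8, and a methylene carbon links C3 to C7. The aldehyde carbon C4, double-bonded to O9, bears a methylene group that leads to the oxazole ring. As drawn, from left to right, this step is a hetero-Diels-Alder reaction of a diene with a heterodienophile. Two bonds form: C3-C4 forms and C7-O9 forms. C4-O9 drops to a single bond, C3-C6 drops to a single bond, C8-C7 drops to a single bond, and C6-C8 rises to a double bond. The transition state is exo, and its reacting atoms form a ring of six atoms.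

The forecaster thought that the chlorine on C6 should not change the reactivity of the diene much. From the structures one would expect a mediocre dienophile, since an aldehyde of this kind should lack activation by a strong withdrawing group. The forecaster reasoned that barriers for carbonyl dienophiles should exceed those for good alkene dienophiles. The forecaster reasoned that a strong carbon-oxygen double bond would be sacrificed for one new carbon-carbon and one new carbon-oxygen single bond. The forecaster expected the bicyclic ether to temper the reaction energy, and it expected a downhill value.

Unless something else is named, an energy here is an electronic energy at ωB97M-V/def2-TZVP on geometries from B3LYP-D3(BJ)/def2-SVP in the gas phase and a barrier is counted from the separated molecules. For this saddle point the calculation gives a barrier of 17.7 kcal/mol in electronic energy above the separated molecules at ωB97M-V/def2-TZVP//B3LYP-D3(BJ)/def2-SVP in the gas phase. On the barrier, the blind forecast of 23.0 kcal/mol for the barrier in electronic energy above the separated molecules at ωB97M-V/def2-TZVP//B3LYP-D3(BJ)/def2-SVP in the gas phase turned out 5.3 kcal/mol too high.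

Moving the zero gives a second number for the same saddle point, a barrier of 24.5 kcal/mol in electronic energy above the complex of the two partners at ωB97M-V/def2-TZVP//B3LYP-D3(BJ)/def2-SVP in the gas phase. The two zeros can be compared on the geometries' own level as well. Counted from the complex of the two partners the barrier in electronic energy at B3LYP-D3(BJ)/def2-SVP in the gas phase is 9.9 kcal/mol higher than counted from the separated molecules. The depth of the complex is no sharp number here: in a double-zeta basis close partners borrow each other's basis functions, and that lowers both the complex and the transition state by a few kcal/mol against the separated molecules.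

The next question is what the method does on unchanged geometries. The barrier in electronic energy above the separated molecules in the gas phase, always with the saddle point and the minima on both sides as optimised at B3LYP-D3(BJ)/def2-SVP, comes to 13.3 kcal/mol at B3LYP-D3(BJ)/def2-SVP, 20.7 kcal/mol at B3LYP/6-31G(d), 15.5 kcal/mol at M06-2X/6-31G(d), 19.6 kcal/mol at ωB97X-D/def2-TZVP and 17.7 kcal/mol at ωB97M-V/def2-TZVP. Read as shifts, set against B3LYP-D3(BJ)/def2-SVP, B3LYP/6-31G(d)//B3LYP-D3(BJ)/def2-SVP raises the barrier, counted from the separated molecules, by 7.4 kcal/mol; both barriers are in electronic energy in the gas phase. Next, set against B3LYP-D3(BJ)/def2-SVP, M06-2X/6-31G(d)//B3LYP-D3(BJ)/def2-SVP raises the barrier, counted from the separated molecules, by 2.2 kcal/mol; both barriers are in electronic energy in the gas phase. Likewise, set against B3LYP-D3(BJ)/def2-SVP, ωB97X-D/def2-TZVP//B3LYP-D3(BJ)/def2-SVP raises the barrier, counted from the separated molecules, by 6.3 kcal/mol; both barriers are in electronic energy in the gas phase.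

Continuum media come last. Going from the gas phase to a conductor-like polarizable continuum model of toluene at B3LYP-D3(BJ)/def2-SVP, in electronic energy, raises the barrier, counted from the separated molecules, by 1.1 kcal/mol. In the same way, going from the gas phase to the SMD (solvation model based on density) continuum model of toluene at B3LYP-D3(BJ)/def2-SVP, in electronic energy, raises the barrier, counted from the separated molecules, by 1.8 kcal/mol. For the other medium, going from the gas phase to a conductor-like polarizable continuum model of acetonitrile at B3LYP-D3(BJ)/def2-SVP, in electronic energy, raises the barrier, counted from the separated molecules, by 2.2 kcal/mol. Finally, going from the gas phase to the SMD (solvation model based on density) continuum model of acetonitrile at B3LYP-D3(BJ)/def2-SVP, in electronic energy, raises the barrier, counted from the separated molecules, by 2.9 kcal/mol.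

What remains is where the step leads. The step has a reaction energy of -14.4 kcal/mol in electronic energy between the separate, relaxed molecules of the two sides at ωB97M-V/def2-TZVP//B3LYP-D3(BJ)/def2-SVP in the gas phase. The blind forecast of -13.0 kcal/mol for the reaction energy in electronic energy between the separate, relaxed molecules of the two sides at ωB97M-V/def2-TZVP//B3LYP-D3(BJ)/def2-SVP in the gas phase turned out 1.4 kcal/mol too high, which counts as a hit. The path has a reaction energy of -7.5 kcal/mol in electronic energy between the minima at the two ends of the path at ωB97M-V/def2-TZVP//B3LYP-D3(BJ)/def2-SVP in the gas phase. The geometries' own method gives a reaction energy of -2.5 kcal/mol in electronic energy between the minima at the two ends of the path at B3LYP-D3(BJ)/def2-SVP in the gas phase.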